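Let us put both molecules on the board, `[H]/N=C/[CH:5]=[CH2:9]` and `C=[CH:2][O:3]C`. In `[H]/N=C/[CH:5]=[CH2:9]`, C5 carries the imine carbon, whose nitrogen bears a hydrogen, and C5 is doubly bonded to C9, a methylene end. In `C=[CH:2][O:3]C`, C2 carries O3 and is doubly bonded to a methylene end, while O3 carries a methyl group. Now we write the product beside them, `[H]/N=C/[CH:5]([CH:2]=C)[CH2:9][O:3]C`. Here C5 holds the imine carbon, C9 and a vinyl group attached through C2, and C9 is bonded to O3, which still has its methyl group.

We can list the changes from the drawings alone. C2-C5 forms, O3-C9 forms, C2-O3 breaks, and C5-C9 drops to a single bond, all in the same step. At the saddle point, the reacting atoms C2, O3, C9 and C5 form a ring of four atoms.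

The saddle point and the minima on both sides were optimised at B3LYP-D3(BJ)/def2-SVP, and each other level is a single point on those structures. How high is this saddle point? And how far does the number differ from level to level, with the structures held as they are? Those are the questions we have open.

Let us fix our convention: unless something else is named, an energy here is an electronic energy at B3LYP-D3(BJ)/def2-SVP in the gas phase, and a barrier is counted from the separated molecules. Our reference number for this step is a barrier in electronic energy above the separated molecules at B3LYP-D3(BJ)/def2-SVP in the gas phase that comes to 57.3 kcal/mol.

Now we turn to the single points. The calculation for the first one brings a barrier in electronic energy above the separated molecules at B3LYP/def2-SVP//B3LYP-D3(BJ)/def2-SVP in the gas phase that comes to 64.8 kcal/mol. A second single point returns a barrier in electronic energy above the separated molecules at M06-2X/def2-TZVP//B3LYP-D3(BJ)/def2-SVP in the gas phase that comes to 61.5 kcal/mol. The third supplies a barrier in electronic energy above the separated molecules at ωB97M-V/def2-TZVP//B3LYP-D3(BJ)/def2-SVP in the gas phase that comes to 61.4 kcal/mol.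

Next, we set each of these against our reference, keeping the same order. We begin with the first single point: in electronic energy in the gas phase, the change from B3LYP-D3(BJ)/def2-SVP to B3LYP/def2-SVP//B3LYP-D3(BJ)/def2-SVP raises the barrier, counted from the separated molecules, by 7.5 kcal/mol. For the second, in electronic energy in the gas phase, the change from B3LYP-D3(BJ)/def2-SVP to M06-2X/def2-TZVP//B3LYP-D3(BJ)/def2-SVP raises the barrier, counted from the separated molecules, by 4.2 kcal/mol. And for the third, in electronic energy in the gas phase, the change from B3LYP-D3(BJ)/def2-SVP to ωB97M-V/def2-TZVP//B3LYP-D3(BJ)/def2-SVP raises the barrier, counted from the separated molecules, by 4.1 kcal/mol.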